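What the forecaster could see in this case was limited to the structures, the bonds that change, the level, the medium and the question asked; no number of the calculation was available to it. The step under discussion is `[N-:5]=[N+:1]=[O:9].c1ccc([C:8]#[CH:4])nc1>>c1ccc(-[c:8]2[o:9][n:1][n:5][cH:4]2)nc1`. The step drawn here, read from left to right, is a 1,3-dipolar cycloaddition of nitrous oxide to an alkyne. Partner A is `[N-:5]=[N+:1]=[O:9]`, which bears N1, N5 and O9, and partner B is `[CH:4]#[C:8]c1ccccn1`, which bears C4 and C8. Read from the drawing, the two bonds that form are O9-C8 and N5-C4, and the product carries a five-membered ring made of C8, O9, N1, N5 and C4, with the pyridine ring attached at C8.

The forecaster reasoned that N5 would be the nucleophilic end of partner A and that O9 would be a weak nucleophile, a ranking that is probably mistaken, since in the usual picture the nucleophilic end of nitrous oxide is the oxygen. The forecaster expected the ring on C8 to leave C4 as the site of attack by N5. It reasoned that N5-C4 should be the shorter of the two new bonds at the transition state, since it took oxygen to be the poorer nucleophile. It expected partner A to bend considerably on the way to the transition state. The forecaster judged that this bending would cost a great deal, and that the barrier should carry that cost. The forecaster reasoned that the new ring would bring only modest stabilisation, so the transition state should sit midway along the path. The forecaster guessed a figure for the barrier and a length for each new bond.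

The calculation takes these questions in turn. The path runs in one stage. For the energies that follow, unless something else is named, barriers are counted from the complex of the two partners and given in free energy (harmonic, 1 M), in the gas phase, at PBE0-D3(BJ)/def2-TZVP//B3LYP-D3(BJ)/def2-SVP. The electronic energy of the saddle point can be split into what the two partners pay to change shape and what they regain from each other. The 28.9 kcal/mol of electronic energy to distort partner A, the 9.6 kcal/mol of electronic energy to distort partner B and the electronic interaction energy of -15.6 kcal/mol between them add up to the barrier of 22.9 kcal/mol in electronic energy above the separated molecules at B3LYP-D3(BJ)/def2-SVP in the gas phase. On the frontier orbitals, the gap from the HOMO of partner B to the LUMO of partner A at B3LYP-D3(BJ)/def2-SVP, 6.4 eV, is smaller than the gap from the HOMO of partner A to the LUMO of partner B at B3LYP-D3(BJ)/def2-SVP, 7.9 eV. In the convention stated above, the calculation arrives at a barrier that comes to 31.1 kcal/mol above the complex of the two partners, in free energy (harmonic, 1 M) at PBE0-D3(BJ)/def2-TZVP//B3LYP-D3(BJ)/def2-SVP in the gas phase. The blind forecast of 33.0 kcal/mol for the barrier in free energy (harmonic, 1 M) above the complex of the two partners at PBE0-D3(BJ)/def2-TZVP//B3LYP-D3(BJ)/def2-SVP in the gas phase was 1.9 kcal/mol too high, which counts as a hit. Over the whole step, the computed profile shows a reaction energy that comes to -41.3 kcal/mol between the minima at the two ends of the path, in free energy (harmonic, 1 M) at PBE0-D3(BJ)/def2-TZVP//B3LYP-D3(BJ)/def2-SVP in the gas phase.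

The geometry comes next. The optimised structure has N5-C4 measuring 2.01 Å at the transition state. The forecast of 2.05 Å for N5-C4 was 0.04 Å too long, which counts as a hit. The other new bond appears as O9-C8 measuring 2.21 Å. The forecast of 2.35 Å for O9-C8 was 0.14 Å too long, which counts as a hit. The finished ring has N5-C4 measuring 1.37 Å at the product end of the path and O9-C8 measuring 1.33 Å.

There remains the question of where on the path the saddle point lies. Charges are IAO charges and bond orders are Wiberg bond orders in the IAO basis, at B3LYP-D3(BJ)/def2-SVP. The multiple bonds of the two partners appear at the transition state as O9-N1 with a bond order of 1.43 at the transition state, N1-N5 with a bond order of 2.12 and C8-C4 with a bond order of 2.44. The two forming bonds appear as N5-C4 with a bond order of 0.39 and O9-C8 with a bond order of 0.25. N5-C4 has covered 31% of the way to its product bond order, and O9-C8 has covered 21% of the way to its product bond order. The two forming bonds have made 26% of their change in bond order on average. The blind forecast that the transition state would be central does not hold: this is an early transition state.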